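The reaction as drawn, `FC(F)(F)c1ccc(-[n:6]2[n:2][cH:5][n:7][n:9]2)cc1>>FC(F)(F)c1ccc([N-:6][N+:2]#[CH:5])cc1.[N:7]#[N:9]`, starts from a five-membered ring of four nitrogens and one carbon, with an aryl ring on N6. The neighbours of N6 in the ring are N2 and N9, and C5 carries only hydrogen. Two bonds break, C5-N7 and N6-N9. N7 and N9 leave as dinitrogen, while N6 ends with a formal negative charge beside N2, which bears a formal positive charge and a triple bond to C5.

The two members are `FC(F)(F)c1ccc(-[n:6]2[n:2][cH:5][n:7][n:9]2)cc1` and `c1ccc(-[n:6]2[n:2][cH:5][n:7][n:9]2)cc1`. The first carries a trifluoromethyl group para to N6 on the aryl ring, and the second has hydrogen there. This group stands on neither a reacting atom nor a neighbour of one: the aryl ring lies between it and N6.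

From the structures one would expect negative charge to develop on N6 on the way to the product. The forecaster reasoned that a trifluoromethyl group para to N6 would stabilise that charge by withdrawing density through the arene. It also reasoned that pulling density out of the ring of the reactant would weaken the reactant's stabilisation. The forecaster judged that both effects should stay weak because of the positive N2 beside N6 and the distance of the group from the breaking bonds. The forecaster expected the trifluoromethyl member to have the lower barrier and guessed a value for the gap.

The setting, unless another is named: electronic energy, ωB97M-V/def2-TZVP//B3LYP-D3(BJ)/def2-SVP, the gas phase, with a barrier measured from the reactant at its lowest located minimum. The blind forecast that the 4-(trifluoromethyl)phenyl member would have the lower barrier holds: the barrier in electronic energy above the reactant at its lowest located minimum at ωB97M-V/def2-TZVP//B3LYP-D3(BJ)/def2-SVP in the gas phase for the phenyl member, 48.4 kcal/mol, is higher than that for the 4-(trifluoromethyl)phenyl member, 46.8 kcal/mol. As to size, the blind forecast of 1.5 kcal/mol for the gap by which the 4-(trifluoromethyl)phenyl member would lie below the other, both barriers taken in electronic energy above the reactant at its lowest located minimum at ωB97M-V/def2-TZVP//B3LYP-D3(BJ)/def2-SVP in the gas phase, came out 0.1 kcal/mol too small, which counts as a hit. In the calculation, the barrier in electronic energy above the reactant at its lowest located minimum at ωB97M-V/def2-TZVP//B3LYP-D3(BJ)/def2-SVP in the gas phase of the phenyl member lies 1.6 kcal/mol above that of the 4-(trifluoromethyl)phenyl member.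

The charges are IAO charges and the bond orders are of Wiberg's kind, in the IAO basis, at B3LYP-D3(BJ)/def2-SVP. At the transition state of each member, the aryl ring stands on N6, and the bond to ask about is N6-N9, then C5-N7, then the charges on the atoms of both bonds. In the optimised structures, the two members are about the same in the C5-N7 distance, the N6-N9 distance, the charge on C5, the charge on N6, the charge on N9 and the charge on N7, all at the transition state. Along the path, the transition state is late in both members.

The step ends with dinitrogen and `C#[N+][N-]c1ccc(C(F)(F)F)cc1` for the first member, and with dinitrogen and `C#[N+][N-]c1ccccc1` for the second. On the calculation's numbers, the reaction energy in electronic energy between the separate, relaxed molecules of the two sides at ωB97M-V/def2-TZVP//B3LYP-D3(BJ)/def2-SVP in the gas phase for the phenyl member, 22.2 kcal/mol, is higher than that for the 4-(trifluoromethyl)phenyl member, 20.8 kcal/mol. A second pair of barriers comes from the method used for the geometries: the barrier in electronic energy above the reactant at its lowest located minimum at B3LYP-D3(BJ)/def2-SVP in the gas phase for the 4-(trifluoromethyl)phenyl member, 39.3 kcal/mol, is lower than that for the phenyl member, 40.6 kcal/mol.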